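`Fc1cccc2c1OC[C@@H](c1ccccc1)[C:6]2=[O:1].[RuH:4]<-1<-2<-3<-4<-56(<-[cH]7[cH]5[c]1(C)[cH]2[cH]3[c]74C(C)C)<-[NH2:5]CC[N]6S(=O)(c1ccc(cc1)C)=O`

The fused ring system, with its fluorine, its ring oxygen and its phenyl group, comes through this step untouched, and Ru4 keeps both of its ligands: `Fc1cccc2c1OC[C@@H](c1ccccc1)[C:6]2=[O:1].[RuH:4]<-1<-2<-3<-4<-56(<-[cH]7[cH]5[c]1(C)[cH]2[cH]3[c]74C(C)C)<-[NH2:5]CC[N]6S(=O)(c1ccc(cc1)C)=O>>Fc1cccc2c1OC[C@@H](c1ccccc1)[C@@H:6]2[OH:1].[Ru:4]<-1<-2<-3<-4<-56([NH:5]CC[N]6S(=O)(=O)c6ccc(C)cc6)<-[cH]6[c]1([cH]5[cH]2[c]4(C(C)C)[cH]36)C`. At the start Ru4 holds cymene and a tosylated ethylenediamine. Ru4 also bears H4 and is bonded to N5, which bears H5, while C6 carries O1 as a ketone and is bonded to the fluorinated aryl ring and to the carbon bearing the phenyl group. The drawing shows a transfer of two hydrogens, one from ruthenium and one from nitrogen, to a carbonyl group. As the drawing has it, C6-H4 and O1-H5 form, and Ru4-H4 and N5-H5 break. A neural network potential named OrbMol v2 produced energies and coordinates. The two drawn molecules lie together as one complex at the start and at the end. The aromatic ring on C6 faces the ring ligand of Ru4, and the opposite arrangement was not computed.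

The forecaster had the structures, the type of step, the method and a remark on the start, but no number. The forecaster pictured H4 passing to C6 while N5 handed H5 to O1 through a six-membered ring of atoms, without the ketone first attaching to the metal. It judged the transfer concerted but uneven, with the hydride leading, the proton following late, and O1 taking on alkoxide character that N5-H5 steadied through a strengthening hydrogen bond. It reasoned that the tosyl group left the metal electron-poor, which made the hydride somewhat less eager but stabilised the amido product. It regarded C6 as an ordinary ketone carbon, with the weak pull of the fluorine opposed by donation from the ring oxygen, and it credited an attractive edge-to-face contact between the aryl ring on C6 and the cymene with easing the saddle point. From a hydrogen-bonded encounter minimum, it expected a low barrier. Weighing the conjugation lost at C6 against the strong C6-H4 and O1-H5 pair and the stabilised metal amido, it judged the step about balanced and slightly downhill. It also expected a saddle point with the hydride still far from C6 and Ru4-H4 only modestly stretched.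

The calculation joins the two minima through a single saddle point, and Ru4, N5, H5, O1, C6 and H4 make up its six-membered ring. At the saddle point the hydride lies nearer to carbon than to the metal but still bridges both, and the proton is on the move. C6-H4 measures 1.19 Å in the transition state, and at the saddle point Ru4-H4 stands at 2.04 Å. O1-H5 is 1.33 Å at the saddle point, and N5-H5 is 1.17 Å in the transition structure. At the saddle point O1-C6 comes to 1.33 Å, and at the saddle point Ru4-N5 is 2.09 Å. The angle Ru4-H4-C6 is 146° at the saddle, and at the transition state the angle N5-H5-O1 comes to 169°. The guess for C6-H4 in the transition structure, 1.50 Å, was 0.31 Å too long, and on Ru4-H4 in the transition state the forecaster said 1.74 Å, which is 0.30 Å too short. No bond lengths are given for the start and the end, as too few were checked. The path runs through to the alcohol, and it is less sure that no ion pair, with the hydride alone moved, lies on the way behind a saddle point of its own. OrbMol v2 imitates ωB97M-V/def2-TZVPD; a small network taught at that level on like steps corrected its electronic energies. At the end of the path, C6 carries the former H4 and O1 carries the former H5, the ketone has become a secondary alcohol, and N5 stands as an amido nitrogen on Ru4. Barriers count from the starting minimum, in gas-phase electronic energy. The path passes through a saddle point 16.4 kcal/mol above the start. The barrier starts from one arrangement and conformer of the partners, and a lower one may exist. The end lies 6.1 kcal/mol above the start. Electronic energies include no zero-point energy, and a hydrogen moves in this step. The guess for the barrier, 7.0 kcal/mol, was 9.4 kcal/mol too low, and the guess for end minus start, -2.0 kcal/mol, ended up 8.1 kcal/mol too low.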